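I start where the forecaster started, with the drawing: `C1COc2c(O1)ccc(c2)-c1cccc(Nc2nsc3c2ccc(C[N:7]([C@@H](C(C)C)C(=O)O)CCC[CH2:9][Br:5])c3)c1Cl>>C1Oc2c(OC1)cc(-c1cccc(Nc3c4c(sn3)cc(C[N+:7]3([C@H](C(O)=O)C(C)C)CCC[CH2:9]3)cc4)c1Cl)cc2.[Br-:5]`. The drawing shows a ring closure in which an amine drives out bromide from its own chain.

The forecaster reasoned that a neutral molecule was turning into separated charges. I note that thought and go on to the atoms. N7 bears three carbons: the branched carbon with the isopropyl and carboxylic acid groups, the arylmethyl carbon, and the chain that ends in C9. C9 bears Br5. So N7-C9 forms, C9-Br5 breaks, and a ring closes. In the product N7 has a formal positive charge and Br5 is a bromide ion. That much I can commit to from the structures.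

Now the forecast, reason by reason. The forecaster expected charge separation to be costly with nothing around the departing bromide. The forecaster expected a late transition state. C9-Br5 should be well stretched there, and N7-C9 should be fairly far along. The forecaster thought the attraction within the ion pair would keep the barrier from being extreme. The tether should help the closure, though the attack should bend a little at C9. The branched carbon on N7 should raise the barrier slightly. The nearby acid group should also make N7 less basic, and that should raise it slightly too. The forecaster reasoned that the acid hydroxyl group might lean toward the bromide and stabilize its charge considerably. The forecaster judged that giving up any contact between the acid hydrogen and the nitrogen lone pair would offset part of that gain. The forecaster concluded with one figure for the barrier and one length for each changing bond.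

Those are the reasons. I turn to the calculation.

The source of both energies and geometries is a neural network potential, OrbMol v2. For the height of the climb, numbers mean gas-phase electronic energy, counted from the starting minimum, save where noted. This step has a barrier that comes to 29.2 kcal/mol. The blind guess of 24.0 kcal/mol for the barrier turned out 5.2 kcal/mol too low. Beside it I set a reaction energy that comes to 2.3 kcal/mol from the first minimum to the last, the products lying together as an ion pair. The barrier comes from one starting conformer.

Now the bonds, one at a time. The Wiberg bond orders come from GFN2-xTB.

I take C9-Br5. The reactant has C9-Br5 of length 1.95 Å at the reactant end of the path. The saddle point carries C9-Br5 with a bond order of 0.51 in the transition structure and a C9-Br5 distance of 2.53 Å in the transition state. The forecast of 2.55 Å for C9-Br5 lay 0.02 Å too long.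

Now N7-C9. The product has N7-C9 of length 1.52 Å at the path's product end. At the saddle point I find N7-C9 with a bond order of 0.37 in the transition structure and an N7-C9 distance of 1.98 Å in the transition structure. The forecast of 2.08 Å for N7-C9 was 0.10 Å too long. The potential stands in for ωB97M-V/def2-TZVPD. The uphill reaction energy belongs to the gas phase. A polar solvent stabilises the ammonium and bromide ions, and there such a ring closure runs downhill.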